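I look at the drawing: `O=[N+]([O-])c1cccc([N:4]=[N+:2]=[N-:9])c1.C[C:3]#[C:7]C(F)F>>C[c:3]1[n:4](-c2cccc([N+](=O)[O-])c2)[n:2][n:9][c:7]1C(F)F`. The forecaster reasoned that the nitro group on the aryl ring would draw density out of the azide. It reasoned, mistakenly, that N4 would be the electrophilic end, which in an azide is the terminal nitrogen. It reasoned, also mistakenly, that N9 would remain the nucleophilic end, which in an azide is the substituted nitrogen.

I stop to fix the structures in my head. The step drawn here, read from left to right, is a 1,3-dipolar cycloaddition of an azide to an alkyne. Partner A is `[N-:9]=[N+:2]=[N:4]c1cccc([N+](=O)[O-])c1`, which bears N2, N4 and N9, and partner B is `C[C:3]#[C:7]C(F)F`, which bears C3 and C7.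

I read partner A along its chain. N4 is joined to the aryl ring, and the nitro group stands meta to that link. N2 is the middle nitrogen. N9 ends the chain. Now partner B. C3 and C7 are joined by the triple bond. C3 bears the methyl group, and C7 bears the difluoromethyl group. Two bonds form, N4-C3 and N9-C7, so a ring of five atoms closes: N4, N2, N9, C7 and C3. That much I can read off the drawing.

Back to the forecast. The forecaster reasoned that the difluoromethyl group would pull density out of C7. The forecaster reasoned that the methyl group would push a little density into C3. To the forecaster, on its mistaken view of the azide, N9 reaching C7 should be the best-matched pairing; it was probably also mistaken in taking C7, rather than C3, for the electron-poor alkyne carbon. It expected N9-C7 to be the shorter forming bond. N4-C3 should be somewhat longer.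

The barrier comes next in the forecast. The forecaster judged that neither partner would be strongly polarized. The forecaster reasoned that the difluoromethyl group would help the barrier a little. Substitution at both alkyne carbons should cost a little. One last question remains, the look of the transition state. The forecaster reasoned that a strongly exothermic ring closure would push the transition state toward the reactant side. The forecaster concluded that the rehybridization already under way would make it look central.

I leave the forecast there and open the calculation. The path has a single stage.

How long are the forming bonds at the saddle point? I take them one at a time. The optimised structure has an N4-C3 distance of 2.31 Å at the transition state. The forecast of 2.28 Å for N4-C3 turned out 0.03 Å too short, which counts as a hit. The second bond stands at an N9-C7 distance of 2.09 Å. The forecast of 2.12 Å for N9-C7 turned out 0.03 Å too long, which counts as a hit. For scale, I look at the finished ring, with an N4-C3 distance of 1.37 Å at the product end of the path and an N9-C7 distance of 1.36 Å.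

How far have the bonds come? I need a definition for that, and by bond order is meant the Wiberg bond order in the IAO basis, by charge the IAO charge, at B3LYP-D3(BJ)/def2-SVP. The saddle point carries a bond order of 0.23 for N4-C3 at the transition state and a bond order of 0.32 for N9-C7. Inside the partners I read a bond order of 1.41 for N4-N2, a bond order of 2.12 for N2-N9 and a bond order of 2.46 for C3-C7. I convert the forming bonds into progress. N4-C3 has made 18% of its change in bond order. N9-C7 has made 24% of its change in bond order. The two forming bonds have made 21% of their change in bond order on average. The blind forecast that the transition state would be central does not hold: this is an early transition state.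

Where do the frontier orbitals stand? Partner A has the HOMO of partner A at -7.0 eV at B3LYP-D3(BJ)/def2-SVP and the LUMO of partner A at -2.8 eV at B3LYP-D3(BJ)/def2-SVP. Partner B has the HOMO of partner B at -7.8 eV at B3LYP-D3(BJ)/def2-SVP and the LUMO of partner B at 0.2 eV at B3LYP-D3(BJ)/def2-SVP. I pair them across the two molecules. The gap from the HOMO of partner B to the LUMO of partner A at B3LYP-D3(BJ)/def2-SVP, 5.1 eV, is smaller than the gap from the HOMO of partner A to the LUMO of partner B at B3LYP-D3(BJ)/def2-SVP, 7.3 eV.

I turn to energies, and unless the sentence names something else, read every energy as enthalpy at ωB97M-V/def2-TZVP on geometries from B3LYP-D3(BJ)/def2-SVP in the gas phase and every barrier as measured from the complex of the two partners. The ring closure carries a -65.4 kcal/mol reaction energy between the minima at the two ends of the path, in enthalpy at ωB97M-V/def2-TZVP//B3LYP-D3(BJ)/def2-SVP in the gas phase. How much does the surrounding medium move the climb? I check two media. Going from the gas phase to the SMD (solvation model based on density) continuum model of acetonitrile at B3LYP-D3(BJ)/def2-SVP, in electronic energy, moves the barrier, counted from the complex of the two partners, by 0.9 kcal/mol: the two values count as about the same. Going from the gas phase to the SMD (solvation model based on density) continuum model of toluene at B3LYP-D3(BJ)/def2-SVP, in electronic energy, moves the barrier, counted from the complex of the two partners, by 0.8 kcal/mol: the two values count as about the same.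

How high is the climb itself? Level after level on the same structures (the saddle point and the minima on both sides, from B3LYP-D3(BJ)/def2-SVP), the barrier in enthalpy above the complex of the two partners in the gas phase reads 20.9 kcal/mol at B3LYP-D3(BJ)/def2-SVP, 26.7 kcal/mol at M06-2X/def2-TZVP, 20.4 kcal/mol at PBE0-D3(BJ)/def2-SVP, 20.8 kcal/mol at PBE0-D3(BJ)/def2-TZVP and 24.1 kcal/mol at ωB97M-V/def2-TZVP. The blind forecast of 22.0 kcal/mol for the barrier in enthalpy above the complex of the two partners at ωB97M-V/def2-TZVP//B3LYP-D3(BJ)/def2-SVP in the gas phase turned out 2.1 kcal/mol too low.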